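The forecaster reasoned first from this drawing: `c1[n:1]c2ccnn2c(c1)Nc1cc(C)cc2c1nccc2.C[CH2:7][Br:3]>>c1(cc2c(c(c1)Nc1cc[n+:1](c3n1ncc3)[CH2:7]C)nccc2)C.[Br-:3]`. The change drawn is an SN2 attack on an alkyl halide by the ring nitrogen of a pyridine-type ring. N1 is the ring nitrogen that carries the ethyl group in the product, and C7 is the methylene carbon of the bromoethane. N1-C7 forms and C7-Br3 breaks, and the product side holds a cation beside a bromide anion.

The forecaster reasoned that two neutral molecules would have to separate charge here. It expected only the mutual attraction of the ions to stabilise that separation, and it concluded that this would weigh on the barrier. The forecaster thought the amino group would donate into the ring. It reasoned that the large conjugated system with the quinoline unit would spread the positive charge. Both effects should make N1 a better nucleophile than plain pyridine and should help the polarised transition state. Against this, the forecaster expected some hindrance from the methyl group on C7. It also thought the fused nitrogen would pull some electron density away from N1. The forecaster concluded that these effects would shift the barrier only a little.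

For the geometry, the forecaster pictured a late transition state with much of the charge transfer done. That picture should mean a carbon-bromine bond stretched well past its normal length. The forecaster expected the forming N1-C7 bond to be fairly short and to stay longer than the final bond.

Both energies and geometries are those of OrbMol v2 (a neural network potential). Throughout, barriers count from the complex of the two partners, as gas-phase free energy (298 K, 1 atm, low modes after Grimme), unless noted. The calculation gives a barrier of 32.9 kcal/mol for this step. The blind forecast of 28.0 kcal/mol for the barrier proved 4.9 kcal/mol too low. The path was followed from a single initial conformer.

Now the saddle point itself. Charges and Wiberg bond orders were taken from GFN2-xTB. At the reacting carbon the geometry has N1-C7-Br3 at 164° in the transition structure. The two changing bonds stand at an N1-C7 bond order of 0.39 in the transition state and a C7-Br3 bond order of 0.48.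

Next come the distances, bromine first. The optimised structures show C7-Br3 measuring 1.96 Å in the path's first minimum and a C7-Br3 distance of 2.55 Å in the transition state. The forecast of 2.50 Å for C7-Br3 ended up 0.05 Å too short. For the bond to nitrogen, the computed geometries have N1-C7 of length 1.48 Å at the path's end and an N1-C7 distance of 1.93 Å in the transition state. The forecast of 2.02 Å for N1-C7 proved 0.09 Å too long. The potential stands in for ωB97M-V in def2-TZVPD.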